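`COc1cccc([CH2:2][CH2:6][S@@:3](C)=[O:7])c1`

An aryl ring sits on C2 and a sulfinyl group sits on C6 in the reaction as drawn, `COc1cccc([CH2:2][CH2:6][S@@:3](C)=[O:7])c1>>COc1cccc([CH:2]=[CH2:6])c1.C[S:3][OH:7]`. The reactant is the sulfoxide `COc1cccc([CH2:2][CH2:6][S@@:3](C)=[O:7])c1`, built on a two-carbon chain with a substituent at each end. C2 is a benzylic methylene carbon that holds H2 and one further hydrogen, and C6 is a methylene carbon joined to S3. No other substituent stands on either chain carbon. The aryl ring carries a methoxy group meta to the chain, on a ring carbon that takes part in none of the changes listed below. S3 carries a methyl group and the oxygen O7, and it is drawn as a stereocentre. In the reactant, C2 and O7 are linked through C6 and S3. The right-hand side holds two molecules, the styrene `[CH2:6]=[CH:2]c1cccc(OC)c1` and methanesulfenic acid `C[S:3][OH:7]`. The step drawn here, read from left to right, is a sulfoxide syn elimination. Comparing the two sides atom by atom gives the account of the step. One molecule goes in and two come out. The H2-C2 bond breaks, and the hydrogen H2 ends on oxygen, where the H2-O7 bond forms. The C6-S3 bond breaks, and this separates the sulfur fragment from the carbon chain. The C2-C6 bond rises to a double bond, and the S3-O7 bond drops to a single bond. One bond forms and two break, and C2-C6 counts in neither group, for its two carbons stay joined. In the styrene, C2 holds the aryl ring and one hydrogen, and C6 is a terminal methylene carbon with its two hydrogens. In the acid, S3 keeps its methyl group and O7, and it carries no stereo mark as drawn. O7 stays bonded to sulfur on both sides and ends as the hydroxyl oxygen, with H2 on it. The methyl group, the methoxy group and the aryl ring come through the step as drawn, with their atoms joined as they were. All of these changes belong to the same step, and the drawing shows no intermediate between the two sides. A bond's progress is the share made of its change in Wiberg bond order from end to end of the path; the energies, electronic, in the gas phase, at B3LYP-D3(BJ)/def2-SVP, count from the minimum at the reactant end of the path. 23.1 kcal/mol is the barrier, +0.7 kcal/mol the reaction energy. The saddle point has H2-O7 at 1.27 Å (bond order 0.42), H2-C2 at 1.35 Å (bond order 0.45) and C6-S3 at 2.34 Å (bond order 0.46). The 65 steps of its class, computed alike, have a median of 50% for how far the three forming and breaking bonds have come at the saddle point, and eight of ten lie between 49% and 52%; here it is 49% on the mean: this step lies at the lower edge of that span, within a point of its end. Halved at the median of their reaction energies, +1.2 kcal/mol, these steps show a median of 50% at the saddle points of the half with the lower reaction energies and of 51% in the other half: within a point of each other: in this class the two halves do not part; this step is of the half with the lower reaction energies. Its class beside two others computed alike, in the order of their median reaction energies; each gives that median and the median of how far the bonds have come at the saddle points: 39 steps of the kind a 1,3-dipolar cycloaddition of a nitrile imine to an imine: -52.4 kcal/mol, 21%; 59 steps of the kind a 1,3-shift of boron from carbon to oxygen in an alpha-boryl ketone: -13.4 kcal/mol, 52%; this step's own class, 65 steps: +1.2 kcal/mol, 50%. Within 2 points of the median of this step's class: there lie eight of ten or more of its steps, and so much a next step of the class has to allow for. A basis as small as def2-SVP describes oxidised sulfur poorly. With the geometries unchanged, a better level, ωB97M-V/def2-TZVP, gives this step a barrier of 34.1 kcal/mol and a reaction energy of +10.7 kcal/mol. At ωB97M-V/def2-TZVP the median reaction energy for this step's class would be about +10 kcal/mol in place of +1.2 kcal/mol.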